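`C[C:1]([CH:4]=[CH2:8])=[CH2:6].O=C1C=CC(=O)[CH:5]=[C:9]1Br`

One position varies here: the group on C1 of the diene, and five groups are tried there, methyl, fluoro, bromo, chloro and methoxy. Before any number is trusted, a sceptic wants to know exactly what is being compared. The dienes are `C=CC(=C)C` for methyl, `C=CC(=C)F` for fluoro, `C=CC(=C)Br` for bromo, `C=CC(=C)Cl` for chloro and `C=CC(=C)OC` for methoxy, and each meets the same dienophile, `O=C1C=CC(=O)C(Br)=C1`. With its atoms labelled, the methyl member runs `C[C:1]([CH:4]=[CH2:8])=[CH2:6].O=C1C=CC(=O)[CH:5]=[C:9]1Br>>C[C:1]1=[CH:4][CH2:8][C@H:5]2C(=O)C=CC(=O)[C@@:9]2(Br)[CH2:6]1`.

What do all five share? Two bonds form, C8-C5 and C6-C9, and the reacting atoms make a ring of six atoms at the transition state. As drawn, C4-C1 rises to a double bond, C8-C4 and C1-C6 drop to single bonds, and C5-C9 drops to a single bond.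

What differs, and where does it sit? C1 is an inner carbon of the diene and forms no new bond itself. It is joined directly to C6, so the group stands one bond away from the diene end that takes up C9, the dienophile carbon bearing bromine. C8 lies two bonds from C1, through C4, and it meets C5, which bears a hydrogen. By the atom joined to C1, the five fall into three sets: carbon in the methyl member, oxygen in the methoxy member, and a halogen in the fluoro, chloro and bromo members.

Three things have to be known. How high is the climb for each group? Do the three halogen members stand side by side in it? Does the geometry at the transition state shift with the group, and at which new bond?

The energies need their terms stated first: energies are given in electronic energy at ωB97M-V/def2-TZVP//B3LYP-D3(BJ)/def2-SVP in the gas phase, unless something else is named, and a barrier is counted from the separated molecules. Set the carbon-bound group against fluoro: the barrier in electronic energy above the separated molecules at ωB97M-V/def2-TZVP//B3LYP-D3(BJ)/def2-SVP in the gas phase for the fluoro member, 15.4 kcal/mol, is higher than that for the methyl member, 13.5 kcal/mol. What of the other two halogens? The barrier in electronic energy above the separated molecules at ωB97M-V/def2-TZVP//B3LYP-D3(BJ)/def2-SVP in the gas phase for the bromo member, 14.2 kcal/mol, and that for the chloro member, 14.4 kcal/mol, are about the same. That leaves the group joined through oxygen, for which the calculation has a 14.4 kcal/mol barrier in electronic energy above the separated molecules at ωB97M-V/def2-TZVP//B3LYP-D3(BJ)/def2-SVP in the gas phase for the methoxy member. The five groups cover a range of 1.9 kcal/mol between the lowest and the highest value of the barrier in electronic energy above the separated molecules at ωB97M-V/def2-TZVP//B3LYP-D3(BJ)/def2-SVP in the gas phase in the series.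

A barrier is one number; the energy of the whole step is another, and it has to be examined on its own. The ring closure carries a reaction energy for the methyl member of -47.7 kcal/mol in electronic energy between the separate, relaxed molecules of the two sides at ωB97M-V/def2-TZVP//B3LYP-D3(BJ)/def2-SVP in the gas phase. Next stands a reaction energy for the fluoro member of -45.9 kcal/mol in electronic energy between the separate, relaxed molecules of the two sides at ωB97M-V/def2-TZVP//B3LYP-D3(BJ)/def2-SVP in the gas phase. Then comes a reaction energy for the bromo member of -47.1 kcal/mol in electronic energy between the separate, relaxed molecules of the two sides at ωB97M-V/def2-TZVP//B3LYP-D3(BJ)/def2-SVP in the gas phase. Beside it is a reaction energy for the chloro member of -46.9 kcal/mol in electronic energy between the separate, relaxed molecules of the two sides at ωB97M-V/def2-TZVP//B3LYP-D3(BJ)/def2-SVP in the gas phase. The group joined through oxygen has a reaction energy for the methoxy member of -47.0 kcal/mol in electronic energy between the separate, relaxed molecules of the two sides at ωB97M-V/def2-TZVP//B3LYP-D3(BJ)/def2-SVP in the gas phase.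

And the geometry? Take C6-C9 next, the new bond at the diene end beside the group. In rising order of the length of C6-C9 at the transition state: the methoxy member, 2.25 Å; the methyl member, 2.34 Å, and the chloro member, 2.35 Å, and the bromo member, 2.36 Å, and the fluoro member, 2.36 Å, about the same. The other new bond needs the same check. Among the halogen members the optimised structures have C8-C5 at 2.09 Å at the transition state of the fluoro member, C8-C5 at 2.12 Å at the transition state of the chloro member and C8-C5 at 2.12 Å at the transition state of the bromo member. With carbon and oxygen on C1, there are C8-C5 at 2.13 Å at the transition state of the methyl member and C8-C5 at 2.14 Å at the transition state of the methoxy member.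

A length is one measure; a bond order is another, and its terms need naming: bond orders are Wiberg bond orders in the IAO basis, at B3LYP-D3(BJ)/def2-SVP. Two members serve as samples, one with oxygen on C1 and one with a halogen. C8-C5 has made 42% of its change in bond order at the transition state of the methoxy member, and C6-C9 has made 34% of its change in bond order. C8-C5 has made 44% of its change in bond order at the transition state of the fluoro member, and C6-C9 has made 30% of its change in bond order.

One thing remains to be known: where the saddle point sits on the path. The transition state is early in all five members.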